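How high is the barrier of this step, and which of its several numbers am I supposed to quote?

Start with what is drawn: `COC/[N:3]=[C:9](\C)[O:1][c:5]1ccccc1>>COC[N:3]([C:9](C)=[O:1])[c:5]1ccccc1`. In the reactant, N3 carries the methoxymethyl group and is double-bonded to C9. C9 also bears a methyl group and O1, and O1 carries the phenyl ring through its ring carbon C5. Comparing the two sides, C5-N3 forms and C5-O1 breaks, so the phenyl ring moves from O1 to N3. O1-C9 rises to a double bond and C9-N3 drops to a single bond.

The step drawn here, read from left to right, is a Chapman rearrangement.

Before any number, consider what the blind forecaster made of these structures. The forecaster pictured N3 and O1 kept close to C5 by their common neighbour C9. It expected the phenyl ring to be disrupted at C5. It also expected negative charge to be pushed onto a ring with no electron-withdrawing group to help. The forecaster concluded that this passage would be costly. The forecaster reasoned that the amide should be more stable than the imidate because of its carbon-oxygen double bond and the nitrogen lone pair conjugated with it. It expected the step to run downhill.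

Now we need a reference point: unless something else is named, an energy here is an electronic energy at ωB97M-V/def2-TZVP on geometries from B3LYP-D3(BJ)/def2-SVP in the gas phase, and a barrier is counted from the reactant at its lowest located minimum. On that footing the saddle point stands at a 41.0 kcal/mol barrier in electronic energy above the reactant at its lowest located minimum at ωB97M-V/def2-TZVP//B3LYP-D3(BJ)/def2-SVP in the gas phase.

The blind forecast of 40.0 kcal/mol for the barrier in electronic energy above the reactant at its lowest located minimum at ωB97M-V/def2-TZVP//B3LYP-D3(BJ)/def2-SVP in the gas phase came out 1.0 kcal/mol too low, which counts as a hit.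

Let us go through the kinds of energy one at a time. The first correction brings a 39.5 kcal/mol barrier in electronic energy with zero-point energy above the reactant at its lowest located minimum at ωB97M-V/def2-TZVP//B3LYP-D3(BJ)/def2-SVP in the gas phase. Next comes a 39.4 kcal/mol barrier in enthalpy above the reactant at its lowest located minimum at ωB97M-V/def2-TZVP//B3LYP-D3(BJ)/def2-SVP in the gas phase. The calculation then arrives at a 40.4 kcal/mol barrier in free energy (harmonic, 1 atm) above the reactant at its lowest located minimum at ωB97M-V/def2-TZVP//B3LYP-D3(BJ)/def2-SVP in the gas phase. The other standard state has a 40.4 kcal/mol barrier in free energy (harmonic, 1 M) above the reactant at its lowest located minimum at ωB97M-V/def2-TZVP//B3LYP-D3(BJ)/def2-SVP in the gas phase.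

The treatment of low modes after Grimme gives each vibration an entropy between that of a harmonic oscillator and that of a free rotor, closer to the rotor the softer the vibration, while zero-point energy and enthalpy stay harmonic. That treatment yields a 39.8 kcal/mol barrier in free energy (low modes after Grimme, 1 atm) above the reactant at its lowest located minimum at ωB97M-V/def2-TZVP//B3LYP-D3(BJ)/def2-SVP in the gas phase. Its counterpart for the other standard state is a 39.8 kcal/mol barrier in free energy (low modes after Grimme, 1 M) above the reactant at its lowest located minimum at ωB97M-V/def2-TZVP//B3LYP-D3(BJ)/def2-SVP in the gas phase.

Now keep the geometries and change the method. The barrier in electronic energy above the reactant at its lowest located minimum in the gas phase, always with the saddle point and the minima on both sides as optimised at B3LYP-D3(BJ)/def2-SVP, comes to 40.1 kcal/mol at B3LYP-D3(BJ)/def2-SVP, 39.1 kcal/mol at PBE0-D3(BJ)/def2-TZVP, 40.6 kcal/mol at ωB97X-D/6-311+G(d,p) and 41.0 kcal/mol at ωB97M-V/def2-TZVP. Taking the functionals one at a time, in electronic energy in the gas phase, the change from B3LYP-D3(BJ)/def2-SVP to PBE0-D3(BJ)/def2-TZVP//B3LYP-D3(BJ)/def2-SVP moves the barrier, counted from the reactant at its lowest located minimum, by 1.0 kcal/mol, which counts as about the same. For the remaining one, in electronic energy in the gas phase, the change from B3LYP-D3(BJ)/def2-SVP to ωB97X-D/6-311+G(d,p)//B3LYP-D3(BJ)/def2-SVP moves the barrier, counted from the reactant at its lowest located minimum, by 0.5 kcal/mol, which counts as about the same.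

Last comes the medium. For acetonitrile, going from the gas phase to the SMD (solvation model based on density) continuum model of acetonitrile at B3LYP-D3(BJ)/def2-SVP, in electronic energy, lowers the barrier, counted from the reactant at its lowest located minimum, by 1.4 kcal/mol. For toluene, going from the gas phase to a conductor-like polarizable continuum model of toluene at B3LYP-D3(BJ)/def2-SVP, in electronic energy, moves the barrier, counted from the reactant at its lowest located minimum, by 0.6 kcal/mol, which counts as about the same. With the second model of toluene, going from the gas phase to the SMD (solvation model based on density) continuum model of toluene at B3LYP-D3(BJ)/def2-SVP, in electronic energy, moves the barrier, counted from the reactant at its lowest located minimum, by 0.8 kcal/mol, which counts as about the same.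

Finally, where does the step lead? The path has a reaction energy of -18.9 kcal/mol in electronic energy between the minima at the two ends of the path at ωB97M-V/def2-TZVP//B3LYP-D3(BJ)/def2-SVP in the gas phase. Its geometry's own level gives a reaction energy of -20.6 kcal/mol in electronic energy between the minima at the two ends of the path at B3LYP-D3(BJ)/def2-SVP in the gas phase. The relaxed molecules give a reaction energy of -19.7 kcal/mol in electronic energy between the separate, relaxed molecules of the two sides at ωB97M-V/def2-TZVP//B3LYP-D3(BJ)/def2-SVP in the gas phase.

The blind forecast of -18.0 kcal/mol for the reaction energy in electronic energy between the separate, relaxed molecules of the two sides at ωB97M-V/def2-TZVP//B3LYP-D3(BJ)/def2-SVP in the gas phase came out 1.7 kcal/mol too high, which counts as a hit.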